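`CC/[CH:6]=[N+:1](/C)[CH2-:9].C[C:5]#[C:7]Br`

The bonds of this step change within a ring of five reacting atoms: C9, N1 and C6 of `[CH2-:9]/[N+:1](C)=[CH:6]\CC`, and C5 and C7 of `C[C:5]#[C:7]Br`. As drawn, N1 carries a formal positive charge and the methylene end C9 a formal negative one. C6 bears an ethyl group, C5 a methyl group and C7 the bromine. Two new bonds are needed, C6-C7 forms and C9-C5 forms, and the product is `CC[C@@H]1C(Br)=C(C)CN1C`, a five-membered ring that keeps one double bond between the former alkyne carbons. How high is the saddle point of this ring closure, and how does the answer depend on what kind of number is quoted?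

A convention is needed before any value: barriers are counted from the separated molecules; unless something else is named they are given in electronic energy, in the gas phase, at ωB97M-V/def2-TZVP//B3LYP-D3(BJ)/def2-SVP. For the step under discussion the calculation finds a barrier in electronic energy above the separated molecules at ωB97M-V/def2-TZVP//B3LYP-D3(BJ)/def2-SVP in the gas phase that comes to 1.9 kcal/mol.

The kinds of energy can now be taken in turn. Zero-point energy is the vibrational energy that a molecule retains even in its ground vibrational state. Including it leads to a barrier in electronic energy with zero-point energy above the separated molecules at ωB97M-V/def2-TZVP//B3LYP-D3(BJ)/def2-SVP in the gas phase that comes to 3.7 kcal/mol. The thermal terms then give a barrier in enthalpy above the separated molecules at ωB97M-V/def2-TZVP//B3LYP-D3(BJ)/def2-SVP in the gas phase that comes to 3.2 kcal/mol. What does the passage to free energy do? The harmonic treatment yields a barrier in free energy (harmonic, 1 atm) above the separated molecules at ωB97M-V/def2-TZVP//B3LYP-D3(BJ)/def2-SVP in the gas phase that comes to 15.5 kcal/mol, and going from electronic energy to free energy (harmonic, 1 atm) at B3LYP-D3(BJ)/def2-SVP in the gas phase raises the barrier, counted from the separated molecules, by 13.5 kcal/mol. With the other treatment of the low modes the same saddle point has a barrier in free energy (low modes after Grimme, 1 atm) above the separated molecules at ωB97M-V/def2-TZVP//B3LYP-D3(BJ)/def2-SVP in the gas phase that comes to 16.0 kcal/mol. A change of standard state leaves a barrier in free energy (low modes after Grimme, 1 M) above the separated molecules at ωB97M-V/def2-TZVP//B3LYP-D3(BJ)/def2-SVP in the gas phase that comes to 14.1 kcal/mol.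

The remaining variable is the level applied to fixed geometries. Here, keeping the structures of the saddle point and of the minima on both sides as B3LYP-D3(BJ)/def2-SVP gave them, the barrier in electronic energy above the separated molecules in the gas phase is -1.2 kcal/mol at B3LYP-D3(BJ)/def2-SVP, 5.8 kcal/mol at B3LYP/6-31G(d), 1.0 kcal/mol at PBE0-D3(BJ)/def2-TZVP, 3.6 kcal/mol at ωB97X-D/def2-TZVP and 1.9 kcal/mol at ωB97M-V/def2-TZVP. Two of the shifts may be quoted against the level of the geometry. Set against B3LYP-D3(BJ)/def2-SVP, B3LYP/6-31G(d)//B3LYP-D3(BJ)/def2-SVP raises the barrier, counted from the separated molecules, by 7.1 kcal/mol, both in electronic energy in the gas phase. Set against B3LYP-D3(BJ)/def2-SVP, ωB97X-D/def2-TZVP//B3LYP-D3(BJ)/def2-SVP raises the barrier, counted from the separated molecules, by 4.8 kcal/mol, both in electronic energy in the gas phase.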